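Start with the alkene `CS(=O)(=O)/[CH:2]=[CH:8]/C`. Its double bond joins C2 and C8 and is drawn trans. C2 carries a hydrogen and a methylsulfonyl group, attached through sulfur, and that sulfur also holds two oxygens and a methyl. C8 carries a hydrogen and a plain methyl group. The partner is `FC(F)(F)[C:3](=[O:10])[O:5][OH:9]`. Its carbon C3 carries a trifluoromethyl group, a double bond to O10 and a single bond to O5. O5 is joined to O9, and O9 carries the hydrogen H9. The reaction as drawn is `CS(=O)(=O)/[CH:2]=[CH:8]/C.FC(F)(F)[C:3](=[O:10])[O:5][OH:9]>>CS(=O)(=O)[C@H:2]1[C@H:8](C)[O:9]1.FC(F)(F)[C:3]([OH:10])=[O:5]`. As drawn, from left to right, this step is an epoxidation of an alkene by a peracid (the Prilezhaev reaction).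

O9 is the atom that passes from one molecule to the other. On the peracid side, O9-O5 breaks and O9-H9 breaks. H9 stays with the peracid fragment, and H9-O10 forms on the former carbonyl oxygen. Around C3, C3-O10 drops to a single bond and O5-C3 rises to a double bond, which leaves trifluoroacetic acid, `O=C(O)C(F)(F)F`. On the alkene side, C8-O9 forms and C2-O9 forms, both to the same oxygen, and C8-C2 drops to a single bond. What is new in `C[C@@H:8]1[O:9][C@H:2]1S(C)(=O)=O` is a three-membered ring of C2, C8 and O9. C2 now bears the ring oxygen along with its hydrogen and the methylsulfonyl group, and C8 bears the ring oxygen along with its hydrogen and methyl group. The bond from C2 to sulfur, the bond from C8 to its methyl and the trifluoromethyl group appear unchanged on the product side.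

Both barriers are electronic energies in the gas phase, counted from the separated molecules, on geometries from B3LYP-D3(BJ)/def2-SVP. At B3LYP/def2-SVP this step's barrier is 13.6 kcal/mol, at B3LYP-D3(BJ)/def2-SVP 8.4 kcal/mol: a move by -5.2 kcal/mol. The 176 steps of its class computed alike show -4.4 kcal/mol in the median for that change, eight of ten between -5.4 kcal/mol and -3.5 kcal/mol: this step lies inside that span. For a next step of this class computed alike: add the class's median to the barrier at B3LYP/def2-SVP and allow for 1.0 kcal/mol: in eight of ten or more of these steps the sum lay that near the barrier at B3LYP-D3(BJ)/def2-SVP. For this step the sum is 9.2 kcal/mol and the barrier at B3LYP-D3(BJ)/def2-SVP 8.4 kcal/mol: 0.8 kcal/mol apart, within the allowance; taken as it is, the barrier at B3LYP/def2-SVP misses that at B3LYP-D3(BJ)/def2-SVP by 5.2 kcal/mol; this step is itself among the 176 steps counted.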